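The case under discussion is the reaction `C[SiH:4](C)[C@@H:9]1[CH:7]=[CH:8][CH:1]=[C:3]1c1cccc(Cl)c1>>C[SiH:4](C)[C@:3]1(c2cccc(Cl)c2)[CH:9]=[CH:7][CH:8]=[CH:1]1`. In the reactant, a five-membered carbocycle holds two carbon-carbon double bonds and one saturated carbon. That saturated carbon, C9, bears a hydrogen and, through Si4, the dimethylsilyl group; Si4 keeps a hydrogen of its own beside its two methyl groups. Directly next to C9 stands C3, a ring carbon with no hydrogen, and C3 carries a phenyl ring with a chlorine at the meta position. The remaining ring atoms, C1, C7 and C8, each bear one hydrogen. As drawn, the double bonds of the reactant lie at C3-C1 and C8-C7, and C9 is a stereocentre, its four substituents being hydrogen, silicon, C7 and C3, all different.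

Setting the two sides next to each other, one sees that silicon has changed carbons. In the product, Si4 stands on C3, which now holds the silyl group and the aryl ring at once, while C9 keeps its hydrogen and has become a doubly bonded ring carbon. The group has passed to the neighbouring ring position, and the saturated position of the ring has passed with it: C3 is the saturated ring carbon of the product, and the double bonds lie at C9-C7 and C1-C8. The two ring paths leading away from C3 are identical as drawn, so C3 is no stereocentre, and the handedness at C9 has no counterpart in the product. The drawn structures end at this point; the height of the barrier for this migration is a matter for the calculation.

Each number in a solvent rests on single points at the gas-phase geometries, in electronic energy at B3LYP-D3(BJ)/def2-SVP, and is set against the gas phase; the barrier is counted from the minimum at the reactant end of the path; up to 0.5 kcal/mol counts as about the same. In the calculation, the migration of Si4 from C9 to C3 has a barrier of 17.3 kcal/mol in the gas phase. For acetonitrile, the conductor-like model lowers the barrier by 0.5 kcal/mol; SMD lowers it by 0.5 kcal/mol: both count as about the same as in the gas phase. For toluene, the conductor-like model lowers the barrier by 0.3 kcal/mol; SMD lowers it by 0.1 kcal/mol: both count as about the same as in the gas phase. Acetonitrile and toluene leave the barrier about where the other does, 0.2 kcal/mol apart, both in the conductor-like model. By charge is meant the IAO charge. The labelled atoms, as drawn, are the silicon Si4 and the ring carbons C1, C3, C7, C8 and C9: at them Si4-C3 forms, Si4-C9 breaks, C9-C7 and C1-C8 each rise to a double bond, and C3-C1 and C8-C7 each drop to a single bond. Signs aside, the labelled atoms bear about as much charge at the transition state as at the reactant end of the path. Take 100 steps computed alike whose labelled atoms bear about as much charge, signs aside, at the transition state: acetonitrile in the conductor-like model lowers the barrier in 46 of them, leaves it about the same in 36 and raises it in 18; this step is among the 36 with about the same barrier; in SMD acetonitrile leaves this step's barrier about the same.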